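Look first at what sits on the reacting atoms. In the diene `Cl/[CH:6]=[CH:8]\[CH:4]=[CH2:5]` a chlorine atom stands on C6, one end of the four-carbon chain, while the other end, C5, is a plain methylene. In the partner `CNC(=O)[CH:3]=[CH2:7]` the N-methylamide group hangs on C3, and C7 is an unsubstituted methylene end. What has to happen? C5-C7 forms and C6-C3 forms, so a six-membered ring closes to `CNC(=O)[C@@H]1CCC=C[C@H]1Cl`, with chlorine and amide on neighbouring ring carbons. The transition state is the endo one, with the diene s-cis.

How high would you put the climb from the drawings alone? The forecaster reasoned that the amide should help the alkene react, though to a lesser degree than an aldehyde would. It thought the chlorine on C6 would hold the diene back a little. On the energy released, the forecaster argued that trading three pi bonds for two sigma bonds and one pi bond should pay well, and it expected the neighbouring chlorine and amide to take a bit of that back.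

Now a convention, said once: barriers are counted from the separated molecules; unless something else is named they are given in electronic energy, in the gas phase, at ωB97M-V/def2-TZVP//B3LYP-D3(BJ)/def2-SVP. For this saddle point the calculation finds a 22.7 kcal/mol barrier in electronic energy above the separated molecules at ωB97M-V/def2-TZVP//B3LYP-D3(BJ)/def2-SVP in the gas phase. The blind forecast of 22.0 kcal/mol for the barrier in electronic energy above the separated molecules at ωB97M-V/def2-TZVP//B3LYP-D3(BJ)/def2-SVP in the gas phase was 0.7 kcal/mol too low, which counts as a hit. As for the other side of the hill, the blind forecast of -35.0 kcal/mol for the reaction energy in electronic energy between the separate, relaxed molecules of the two sides at ωB97M-V/def2-TZVP//B3LYP-D3(BJ)/def2-SVP in the gas phase was 13.5 kcal/mol too high.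

Is that the only barrier you can quote? Let us change the kind of energy. Zero-point energy is the vibrational energy a molecule keeps even in its lowest state. With it included you get a 24.5 kcal/mol barrier in electronic energy with zero-point energy above the separated molecules at ωB97M-V/def2-TZVP//B3LYP-D3(BJ)/def2-SVP in the gas phase. In enthalpy the same saddle point stands at a 23.7 kcal/mol barrier in enthalpy above the separated molecules at ωB97M-V/def2-TZVP//B3LYP-D3(BJ)/def2-SVP in the gas phase. Then comes a 38.2 kcal/mol barrier in free energy (harmonic, 1 atm) above the separated molecules at ωB97M-V/def2-TZVP//B3LYP-D3(BJ)/def2-SVP in the gas phase. Treat the low modes differently and you read a 38.6 kcal/mol barrier in free energy (low modes after Grimme, 1 atm) above the separated molecules at ωB97M-V/def2-TZVP//B3LYP-D3(BJ)/def2-SVP in the gas phase. Switch the standard state as well and you have a 36.7 kcal/mol barrier in free energy (low modes after Grimme, 1 M) above the separated molecules at ωB97M-V/def2-TZVP//B3LYP-D3(BJ)/def2-SVP in the gas phase.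

What do other levels say about the same geometries? Here, with the saddle point and the minima on both sides kept as optimised at B3LYP-D3(BJ)/def2-SVP, the barrier in electronic energy above the separated molecules in the gas phase comes to 15.3 kcal/mol at B3LYP-D3(BJ)/def2-SVP, 26.9 kcal/mol at B3LYP/6-31G(d), 13.7 kcal/mol at PBE0-D3(BJ)/def2-SVP and 22.7 kcal/mol at ωB97M-V/def2-TZVP. Against the geometry's own level, in electronic energy in the gas phase, the change from B3LYP-D3(BJ)/def2-SVP to B3LYP/6-31G(d)//B3LYP-D3(BJ)/def2-SVP raises the barrier, counted from the separated molecules, by 11.6 kcal/mol. Likewise, in electronic energy in the gas phase, the change from B3LYP-D3(BJ)/def2-SVP to PBE0-D3(BJ)/def2-SVP//B3LYP-D3(BJ)/def2-SVP lowers the barrier, counted from the separated molecules, by 1.6 kcal/mol.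

Finally, the medium. For acetonitrile, going from the gas phase to the SMD (solvation model based on density) continuum model of acetonitrile at B3LYP-D3(BJ)/def2-SVP, in electronic energy, raises the barrier, counted from the separated molecules, by 1.1 kcal/mol. For toluene, going from the gas phase to the SMD (solvation model based on density) continuum model of toluene at B3LYP-D3(BJ)/def2-SVP, in electronic energy, moves the barrier, counted from the separated molecules, by 0.7 kcal/mol, which counts as about the same.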